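Let us put the step on the board and read it from left to right: `CC[N+:6](=[CH2:7])[O-:5].C[C:1](C)=[CH:4]CC#N>>CC[N:6]1[CH2:7][C@@H:4](CC#N)[C:1](C)(C)[O:5]1`.

The forecaster thought straight away of one transition state in which C7-C4 and O5-C1 should both form, though to unequal extents. As drawn, from left to right, this step is a 1,3-dipolar cycloaddition of a nitrone to an alkene. Partner A is `[CH2:7]=[N+:6]([O-:5])CC`, which bears O5, N6 and C7, and partner B is `C[C:1](C)=[CH:4]CC#N`, which bears C1 and C4.

We can read the rest off the drawing. N6 carries an ethyl group and the formal positive charge, O5 carries the formal negative charge, and C7 is a methylene end joined to N6 by a double bond. C1 holds two methyl groups, while C4 holds one hydrogen and a cyanomethyl group. C4-C1 drops to a single bond and C7-N6 drops to a single bond. The drawn product has a ring of five atoms.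

Now back to the reasoning at the board. The forecaster judged partner B to be unpolarized, with only alkyl groups and a cyano group insulated by a methylene carbon. It mistook C7 for the more nucleophilic end of the dipole, which in a nitrone is the oxygen, and reasoned that C7 would bond to the less hindered carbon C4. It reasoned that O5 would then have to reach C1 and its two methyl groups. The forecaster argued that those methyl groups would make C1 harder to approach and better able to carry partial positive charge. It therefore expected C7-C4 to be well advanced at the transition state and O5-C1 to lag behind at a clearly greater length. The forecaster assumed that the two methyl groups would raise the barrier relative to a simple terminal alkene. It reasoned that counting from the complex of the two partners would add to the barrier through the loss of their weak association. The forecaster concluded that the transition state should be central, since the forming bonds would still be long and partner B would be only moderately pyramidalized.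

Now we leave the drawing and open the calculation, starting with the two new contacts. The optimised saddle point has C7-C4 measuring 2.15 Å at the transition state. The forecast of 2.15 Å for C7-C4 came out exactly right, which counts as a hit. Across the ring, the structure has O5-C1 measuring 2.13 Å. The forecast of 2.35 Å for O5-C1 came out 0.22 Å too long. For scale, we write the product end of the path on the board as well, with C7-C4 measuring 1.54 Å at the product end of the path and O5-C1 measuring 1.46 Å.

What do these distances mean in terms of bonding? By bond order is meant the Wiberg bond order in the IAO basis, by charge the IAO charge, at B3LYP-D3(BJ)/def2-SVP. At the saddle point the new bonds carry a bond order of 0.41 for C7-C4 at the transition state and a bond order of 0.32 for O5-C1. The old framework shows a bond order of 1.36 for C7-N6, a bond order of 1.44 for C4-C1 and a bond order of 1.20 for N6-O5. How far has each new bond travelled? C7-C4 has covered 42% of the way to its product bond order, and O5-C1 has covered 36% of the way to its product bond order. The two forming bonds have made 39% of their change in bond order on average. The structure also carries a synchronicity of 0.92 at the transition state. The blind forecast that the transition state would be central does not hold: this is an early transition state. Along the path the bonds change in one stage.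

What about charge passing between the two molecules? Across the saddle point we find a net charge of -0.01 e on partner A at the transition state and a net charge of 0.01 e on partner B at the transition state.

Now we can ask what all of this costs. Unless something else is named, barriers are counted from the complex of the two partners and given in electronic energy, in the gas phase, at ωB97X-D/def2-TZVP//B3LYP-D3(BJ)/def2-SVP. The step as a whole comes to a reaction energy of -21.6 kcal/mol between the minima at the two ends of the path, in electronic energy at ωB97X-D/def2-TZVP//B3LYP-D3(BJ)/def2-SVP in the gas phase. Bending each partner into shape has its price, and the electronic distortion energy of partner B at B3LYP-D3(BJ)/def2-SVP in the gas phase, 11.8 kcal/mol, is smaller than that of partner A, 14.5 kcal/mol. Once they meet, there is an electronic interaction energy of -20.7 kcal/mol between the two distorted partners at the transition state at B3LYP-D3(BJ)/def2-SVP in the gas phase. From the separated molecules we arrive at a barrier of 5.6 kcal/mol above the separated molecules, in electronic energy at B3LYP-D3(BJ)/def2-SVP in the gas phase. From the complex of the two partners we arrive at a barrier of 17.7 kcal/mol above the complex of the two partners, in electronic energy at B3LYP-D3(BJ)/def2-SVP in the gas phase. The depth of the complex is no sharp number here: in a double-zeta basis close partners borrow each other's basis functions, and that lowers both the complex and the transition state by a few kcal/mol against the separated molecules.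

Let us pause on the frontier orbitals before we go on. The gap from the HOMO of partner B to the LUMO of partner A at B3LYP-D3(BJ)/def2-SVP, 6.4 eV, is larger than the gap from the HOMO of partner A to the LUMO of partner B at B3LYP-D3(BJ)/def2-SVP, 6.0 eV.

Now we keep the structures from before and change the method. One change gives a barrier of 19.9 kcal/mol above the complex of the two partners, in electronic energy at M06-2X/6-311+G(d,p)//B3LYP-D3(BJ)/def2-SVP in the gas phase. Another gives a barrier of 19.6 kcal/mol above the complex of the two partners, in electronic energy at ωB97X-D/def2-SVP//B3LYP-D3(BJ)/def2-SVP in the gas phase. The convention we started with gives a barrier of 22.2 kcal/mol above the complex of the two partners, in electronic energy at ωB97X-D/def2-TZVP//B3LYP-D3(BJ)/def2-SVP in the gas phase. The blind forecast of 18.0 kcal/mol for the barrier in electronic energy above the complex of the two partners at ωB97X-D/def2-TZVP//B3LYP-D3(BJ)/def2-SVP in the gas phase came out 4.2 kcal/mol too low.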